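The ring of six reacting atoms at the saddle point of `O[CH:3]=[O:7].C[CH:1](C)[CH2:5][NH2:6]>>C[CH:1](C)[CH:3](O)[OH:7].[NH:6]=[CH2:5]` runs through C1, C3, O7, H6, N6 and C5.

What do the drawn structures say must change? On the left stands `[O:7]=[CH:3]O`, with C3 double-bonded to O7 and carrying a hydroxyl group. Beside it stands `C[CH:1](C)[CH2:5][NH2:6]`, where the branched carbon C1 holds two methyl groups and is joined to the methylene carbon C5, and C5 is joined to the amine nitrogen N6, which carries H6. The right side holds `C[CH:1](C)[CH:3](O)[OH:7]`, where C3 carries C1 and two hydroxyl groups, and `[CH2:5]=[NH:6]`, where N6 is double-bonded to C5. So C1-C3 forms and H6-O7 forms, while C1-C5 breaks and N6-H6 breaks. In the same step, C3-O7 drops to a single bond and C5-N6 rises to a double bond.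

Where were these structures found? The saddle point and the minima on both sides were optimised at B3LYP-D3(BJ)/def2-SVP, and each other level named below is a single point on those geometries. Two questions are open. How high is the barrier at the geometry's own level? And what number does each other level give for the same set of geometries?

Begin with the geometry's own level. What follows is electronic energy at B3LYP-D3(BJ)/def2-SVP in the gas phase wherever nothing else is named, with each barrier counted from the separated molecules. The calculation gives a 70.4 kcal/mol barrier in electronic energy above the separated molecules at B3LYP-D3(BJ)/def2-SVP in the gas phase. How do the two sides of the step compare? The step carries a 23.5 kcal/mol reaction energy in electronic energy between the separate, relaxed molecules of the two sides at B3LYP-D3(BJ)/def2-SVP in the gas phase.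

What number stands at the level that leaves out the dispersion term? This single point yields a 77.0 kcal/mol barrier in electronic energy above the separated molecules at B3LYP/def2-SVP//B3LYP-D3(BJ)/def2-SVP in the gas phase. For the two sides of the step it yields a 23.6 kcal/mol reaction energy in electronic energy between the separate, relaxed molecules of the two sides at B3LYP/def2-SVP//B3LYP-D3(BJ)/def2-SVP in the gas phase. At B3LYP-D3(BJ)/def2-SVP, in electronic energy, the D3(BJ) dispersion term lowers the barrier, counted from the separated molecules, by 6.6 kcal/mol.

What does M06-2X/def2-TZVP give? The saddle point comes out with a 79.0 kcal/mol barrier in electronic energy above the separated molecules at M06-2X/def2-TZVP//B3LYP-D3(BJ)/def2-SVP in the gas phase. The two sides stand apart by a 20.2 kcal/mol reaction energy in electronic energy between the separate, relaxed molecules of the two sides at M06-2X/def2-TZVP//B3LYP-D3(BJ)/def2-SVP in the gas phase. In electronic energy in the gas phase, the change from B3LYP-D3(BJ)/def2-SVP to M06-2X/def2-TZVP//B3LYP-D3(BJ)/def2-SVP raises the barrier, counted from the separated molecules, by 8.7 kcal/mol.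

One level remains: what does ωB97M-V/def2-TZVP give? The same saddle point comes out with an 80.5 kcal/mol barrier in electronic energy above the separated molecules at ωB97M-V/def2-TZVP//B3LYP-D3(BJ)/def2-SVP in the gas phase. The two sides stand apart by a 21.2 kcal/mol reaction energy in electronic energy between the separate, relaxed molecules of the two sides at ωB97M-V/def2-TZVP//B3LYP-D3(BJ)/def2-SVP in the gas phase. In electronic energy in the gas phase, the change from B3LYP-D3(BJ)/def2-SVP to ωB97M-V/def2-TZVP//B3LYP-D3(BJ)/def2-SVP raises the barrier, counted from the separated molecules, by 10.2 kcal/mol.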